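Bonds to account for in `O=[C:7]1[CH2:9][C@@H:6](C2CC2)[O:5]1>>O=[C:7]=[CH2:9].C1CC1[CH:6]=[O:5]`: C9-C6 and O5-C7 have to break. C9-C7 rises to a double bond, and C6-O5 rises to a double bond. No new bond forms between atoms that were apart in the reactant: both of these double bonds grow out of single bonds that the ring already has.

As drawn, from left to right, this step is a [2+2] cycloreversion of a beta-lactone to a ketene and a carbonyl compound.

Now the molecules one at a time, for my own later reading. The reactant `O=[C:7]1[CH2:9][C@@H:6](C2CC2)[O:5]1` is a four-membered lactone ring, and walking round it goes O5, C7, C9, C6 and back to O5. C7 is the carbonyl carbon of the ester: it carries the exocyclic oxygen by a double bond and is joined to O5 and C9 in the ring. C9 is a plain methylene, with two hydrogens and nothing else on it. C6 is the ring carbon bonded to O5; it carries one hydrogen and a cyclopropyl group, and it is the stereocentre of the molecule. O5 is the ring oxygen and bears no substituent.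

Cutting the ring across C9-C6 and O5-C7 leaves two fragments. The one with C7 and C9 keeps the exocyclic oxygen and becomes the ketene `[CH2:9]=[C:7]=O`, with C9 as its methylene end and C7 as the carbon between that end and the oxygen. The one with C6 and O5 keeps the hydrogen and the cyclopropyl group and becomes the aldehyde `[O:5]=[CH:6]C1CC1`: C6 is now the aldehyde carbon, O5 its carbonyl oxygen, and C6 is no stereocentre there. The cyclopropyl group stays on C6 from start to finish, and its three-membered ring is the same on both sides of the arrow. The exocyclic carbonyl on C7 is likewise drawn the same on both sides. Heavy atoms as a check on the bookkeeping: eight in the lactone, three in the ketene, five in the aldehyde.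

Counted from the minimum at the reactant end of the path, the energies are electronic, at B3LYP-D3(BJ)/def2-SVP in the gas phase; how far a bond has come is measured by the share made of its change in Wiberg bond order from end to end of the path. The barrier comes to 52.5 kcal/mol, the reaction energy to +22.3 kcal/mol. At the saddle point C9-C6 measures 2.30 Å (bond order 0.33) and O5-C7 measures 1.71 Å (bond order 0.50). At the saddle point the two breaking bonds have come 60% of their way on the mean; its class, 143 steps computed alike, has a median of 62%, with eight of ten from 55% to 68%: this step lies inside that span. Halved at the median of their reaction energies, +25.4 kcal/mol, these steps show a median of 57% at the saddle points of the less uphill half and of 65% in the other half: in this class the bonds have come less far at the saddle points of the less uphill steps; this step is of the less uphill half. Three classes computed alike, in the order of their median reaction energies, each with that median and with the median of how far the bonds have come at its saddle points: 166 steps of the kind an intramolecular Diels-Alder reaction: -36.3 kcal/mol, 35%; 94 steps of the kind a six-electron ring closure of a dienylketene to a cyclohexa-2,4-dienone: -28.2 kcal/mol, 28%; this step's own class, 143 steps: +25.4 kcal/mol, 62%.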